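`C[C:9]1=[C:4](F)[CH2:1][S:6](=O)(=O)[CH2:7]1>>C[C:9]([C:4](F)=[CH2:1])=[CH2:7].O=[S:6]=O`

`C[C:9]1=[C:4](c2ccoc2)[CH2:1][S:6](=O)(=O)[CH2:7]1>>C[C:9]([C:4](c1ccoc1)=[CH2:1])=[CH2:7].O=[S:6]=O`

Read from left to right, both reactions drawn here are of one class: each is a cheletropic loss of sulfur dioxide from a 3-sulfolene to a diene.

In both reactions the reactant is a five-membered ring of four carbons and one sulfur, and the sulfur carries two doubly bonded oxygen atoms. The ring runs from S6 through C1, C4 and C9 to C7 and back to S6, with a double bond between C4 and C9 and a methyl group on C9. In the fluoro member and the 3-furyl member alike, C1-S6 and C7-S6 break. No new bond joins atoms that were apart. C1-C4 rises to a double bond, C9-C7 rises to a double bond, and C4-C9 drops to a single bond. The products of each reaction are sulfur dioxide and an open-chain diene with C1 and C7 as its methylene ends and C4 and C9 joined at its centre, the methyl group staying on C9. One group differs: the fluoro member has a fluorine atom on C4, and the 3-furyl member has a 3-furyl ring there, attached through a ring carbon. C4 holds no bond to S6; it is bonded to C1, an atom that gives up its bond to S6. C4 is also the shared atom of C1-C4 and C4-C9. The bond from C4 to the group is neither made nor broken.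

No lower barrier is named where the two lie within 1.0 kcal/mol; the numbers compared are electronic energies in the gas phase; the two barriers have the same kind of zero: the reactant at its lowest located minimum; each structure is the one optimised at B3LYP-D3(BJ)/def2-SVP, whatever the level of its energy.

For the fluoro member the barrier at B3LYP/def2-SVP is 19.9 kcal/mol, for the 3-furyl member it is 22.5 kcal/mol; between the two lies a gap of 2.6 kcal/mol, the fluoro member being the lower.

The barriers at B3LYP-D3(BJ)/def2-SVP are 20.0 kcal/mol for the fluoro member and 21.8 kcal/mol for the 3-furyl member; between the two lies a gap of 1.8 kcal/mol, the fluoro member being the lower.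

With the change of level the fluoro member's barrier moves by +0.1 kcal/mol and the 3-furyl member's by -0.7 kcal/mol; taken as the 3-furyl member's barrier less the fluoro member's, the gap is +2.6 kcal/mol at B3LYP/def2-SVP and +1.8 kcal/mol at B3LYP-D3(BJ)/def2-SVP, a move of 0.8 kcal/mol.

Among 397 counted pairs that 293 reactions of the class form, a barrier's move has a median size of 0.7 kcal/mol, a gap's move one of 0.5 kcal/mol, and eight of ten gaps move by no more than 1.1 kcal/mol; of the 246 pairs whose gap is called at B3LYP/def2-SVP, the order at B3LYP-D3(BJ)/def2-SVP is the same in 192, the reverse in none and too close to call in 54; this pair is one of those counted.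

Should a further pair of this class come up, the gap at B3LYP/def2-SVP carries over to B3LYP-D3(BJ)/def2-SVP as it is, within 1.1 kcal/mol in eight cases of ten; a barrier by itself moves by 0.7 kcal/mol in the median, more than a gap (0.5 kcal/mol) but less than twice as far; what is counted is what the change of level does to a pair's gap, not the error of either level.

This pair's gap moves by 0.8 kcal/mol, within the allowance of 1.1 kcal/mol; the pair's order holds: the fluoro member has the lower barrier at B3LYP/def2-SVP and at B3LYP-D3(BJ)/def2-SVP.

How often such an estimate holds was counted on some computed cases of the class; for further cases it may hold less often.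

With the geometries unchanged, a better level, ωB97M-V/def2-TZVP, gives barriers of 33.9 kcal/mol for the fluoro member and 36.1 kcal/mol for the 3-furyl member.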